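`COc1cccc([C:6]#[N+:2][CH2-:5])c1.C[C:8](C(F)(F)F)=[O:9]`

Both reactions join the same ketone, `C[C:8](=[O:9])C(F)(F)F`, to a chain of three atoms, C6, N2 and C5. In that ketone C8 carries a methyl group, a trifluoromethyl group and a double bond to O9. In the chain, C6 is drawn with a triple bond to N2, and C5 is a methylene end with a formal negative charge. The 3-methoxyphenyl member is drawn as `COc1cccc([C:6]#[N+:2][CH2-:5])c1.C[C:8](C(F)(F)F)=[O:9]>>COc1cccc([C:6]2=[N:2][CH2:5][O:9][C@@:8]2(C)C(F)(F)F)c1`. The pentafluorophenyl member starts from `[CH2-:5][N+:2]#[C:6]c1c(F)c(F)c(F)c(F)c1F` and the same ketone. In each reaction C6-C8 forms, C5-O9 forms, N2-C6 drops to a double bond and C8-O9 drops to a single bond. The product carries a five-membered ring. Around that ring run C6, N2, C5, O9 and C8, in this order.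

The one change is the group on C6: 3-methoxyphenyl in one member, pentafluorophenyl in the other. C6 is an atom that gains a bond, and the group sits directly on it. C5, which also gains a bond, stands two bonds away from C6 along the chain. What does this exchange do to the barrier? Does its mark stay at the bond on C6, or does it reach C5-O9 at the other end of the chain?

The level is ωB97M-V/def2-TZVP//B3LYP-D3(BJ)/def2-SVP in the gas phase, the energies are given in electronic energy and a barrier is counted from the separated molecules, unless something else is named. In the calculation, going from the 3-methoxyphenyl member to the pentafluorophenyl member raises the barrier in electronic energy above the separated molecules at ωB97M-V/def2-TZVP//B3LYP-D3(BJ)/def2-SVP in the gas phase by 1.6 kcal/mol, from -5.9 kcal/mol to -4.3 kcal/mol.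

The transition states come next, and the bond orders are of Wiberg's kind, in the IAO basis and the charges are IAO charges, at B3LYP-D3(BJ)/def2-SVP. As for the place on the path, the transition state is early in both members. The bond at the changed atom, C6-C8, is the first thing to inspect, and the optimised structures show 2.17 Å for C6-C8 and 2.38 Å for C5-O9 at the transition state of the 3-methoxyphenyl member and 2.15 Å for C6-C8 and 2.32 Å for C5-O9 at the transition state of the pentafluorophenyl member. Set side by side, the two members are about the same in the C6-C8 distance, the charge on C6, the charge on C8 and the charge on O9, all at the transition state.

Then comes the other end of the chain, where O9 meets C5. C5-O9 at the transition state of the pentafluorophenyl member, 2.32 Å, is shorter than that bond at the transition state of the 3-methoxyphenyl member, 2.38 Å. Which of the two new bonds has come further in the pentafluorophenyl member? C6-C8 is further along than C5-O9 at the transition state of the pentafluorophenyl member.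

As drawn, C5 bears a formal negative charge in both chains. How much charge does it hold once O9 approaches? At the transition state, the charge on C5 at the transition state of the 3-methoxyphenyl member, -0.12 e, is more negative than that at the transition state of the pentafluorophenyl member, -0.09 e.

Where does the step end? For the whole step, the reaction energy in electronic energy between the separate, relaxed molecules of the two sides at ωB97M-V/def2-TZVP//B3LYP-D3(BJ)/def2-SVP in the gas phase for the 3-methoxyphenyl member, -64.0 kcal/mol, and that for the pentafluorophenyl member, -63.6 kcal/mol, are about the same. In a second comparison of the two barriers, the barrier in electronic energy above the separated molecules at B3LYP-D3(BJ)/def2-SVP in the gas phase for the pentafluorophenyl member, -6.6 kcal/mol, is higher than that for the 3-methoxyphenyl member, -8.9 kcal/mol.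

Does the barrier go with the C5-O9 distance at the transition state?

In this pair the lower barrier in electronic energy above the separated molecules at ωB97M-V/def2-TZVP//B3LYP-D3(BJ)/def2-SVP in the gas phase goes with the longer C5-O9 distance at the transition state.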